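In `COC(=O)[C:9](C#N)=[N+:4]=[N-:7]` the carbon C9 bears a methyl ester group and a cyano group and is joined to N4, which in turn is joined to the terminal nitrogen N7; as drawn, N4 has a positive and N7 a negative formal charge. In `O=C[CH:2]=[CH2:3]` the carbon C2 bears an aldehyde group, while C3 is an unsubstituted methylene end. The product `COC(=O)[C@@:9]1(C#N)[N:4]=[N:7][C@H:2](C=O)[CH2:3]1` shows what must happen. C9-C3 forms and N7-C2 forms, so a ring closes. C9-N4 drops to a single bond and C3-C2 drops to a single bond. At the saddle point the reacting atoms form a ring of five atoms.

How high is this saddle point, and what does the answer depend on? A convention comes before any energy: unless something else is named, an energy here is an electronic energy at ωB97M-V/def2-TZVP on geometries from B3LYP-D3(BJ)/def2-SVP in the gas phase, and a barrier is counted from the separated molecules. For this step the calculation finds an 18.7 kcal/mol barrier in electronic energy above the separated molecules at ωB97M-V/def2-TZVP//B3LYP-D3(BJ)/def2-SVP in the gas phase.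

The kind of energy is varied next. Zero-point energy is the vibrational energy that a molecule keeps even in its lowest vibrational state. With it included, the result is a 19.9 kcal/mol barrier in electronic energy with zero-point energy above the separated molecules at ωB97M-V/def2-TZVP//B3LYP-D3(BJ)/def2-SVP in the gas phase. The thermal terms lead to a 19.3 kcal/mol barrier in enthalpy above the separated molecules at ωB97M-V/def2-TZVP//B3LYP-D3(BJ)/def2-SVP in the gas phase. What does the free energy bring? The same saddle point then stands for a 32.3 kcal/mol barrier in free energy (harmonic, 1 atm) above the separated molecules at ωB97M-V/def2-TZVP//B3LYP-D3(BJ)/def2-SVP in the gas phase. With the other treatment of the low modes it stands for a 33.1 kcal/mol barrier in free energy (low modes after Grimme, 1 atm) above the separated molecules at ωB97M-V/def2-TZVP//B3LYP-D3(BJ)/def2-SVP in the gas phase. Changing the standard state turns these two into a 30.4 kcal/mol barrier in free energy (harmonic, 1 M) above the separated molecules at ωB97M-V/def2-TZVP//B3LYP-D3(BJ)/def2-SVP in the gas phase and a 31.3 kcal/mol barrier in free energy (low modes after Grimme, 1 M) above the separated molecules at ωB97M-V/def2-TZVP//B3LYP-D3(BJ)/def2-SVP in the gas phase.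

The level of theory is the second thing to vary: keeping the structures of the saddle point and of the minima on both sides as B3LYP-D3(BJ)/def2-SVP gave them, the barrier in electronic energy above the separated molecules in the gas phase is 14.1 kcal/mol at B3LYP-D3(BJ)/def2-SVP, 12.6 kcal/mol at B3LYP-D3(BJ)/6-31G(d), 17.9 kcal/mol at M06-2X/6-311+G(d,p), 21.2 kcal/mol at ωB97X-D/def2-TZVP and 18.7 kcal/mol at ωB97M-V/def2-TZVP. Each can be held against the level of the geometry. Set against B3LYP-D3(BJ)/def2-SVP, B3LYP-D3(BJ)/6-31G(d)//B3LYP-D3(BJ)/def2-SVP lowers the barrier, counted from the separated molecules, by 1.5 kcal/mol, both in electronic energy in the gas phase. Set against B3LYP-D3(BJ)/def2-SVP, M06-2X/6-311+G(d,p)//B3LYP-D3(BJ)/def2-SVP raises the barrier, counted from the separated molecules, by 3.8 kcal/mol, both in electronic energy in the gas phase. Set against B3LYP-D3(BJ)/def2-SVP, ωB97X-D/def2-TZVP//B3LYP-D3(BJ)/def2-SVP raises the barrier, counted from the separated molecules, by 7.1 kcal/mol, both in electronic energy in the gas phase.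

The medium comes at the end, with two solvents and two continuum models for each. Going from the gas phase to a conductor-like polarizable continuum model of toluene at B3LYP-D3(BJ)/def2-SVP, in electronic energy, moves the barrier, counted from the separated molecules, by 0.8 kcal/mol, which counts as about the same. Going from the gas phase to the SMD (solvation model based on density) continuum model of toluene at B3LYP-D3(BJ)/def2-SVP, in electronic energy, moves the barrier, counted from the separated molecules, by 0.4 kcal/mol, which counts as about the same. Going from the gas phase to a conductor-like polarizable continuum model of acetonitrile at B3LYP-D3(BJ)/def2-SVP, in electronic energy, raises the barrier, counted from the separated molecules, by 1.5 kcal/mol. Going from the gas phase to the SMD (solvation model based on density) continuum model of acetonitrile at B3LYP-D3(BJ)/def2-SVP, in electronic energy, moves the barrier, counted from the separated molecules, by 0.3 kcal/mol, which counts as about the same.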